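Start with the drawing, since that is what a bench chemist has in hand: `C[C:2](=[CH2:3])[C:4](F)=[CH2:8].Fc1cccc([CH:7]=[O:6])c1>>C[C:2]1=[C:4](F)[CH2:8][C@@H:7](c2cccc(F)c2)[O:6][CH2:3]1`. On the diene, C2 carries a methyl group and C4 carries a fluorine, while the two ends, C3 and C8, are bare methylene carbons. On the aldehyde, C7 carries one hydrogen and a fluorophenyl ring, and O6 is the carbonyl oxygen. Two bonds form, C8-C7 and C3-O6. C7-O6 drops to a single bond, C2-C3 and C8-C4 each drop to a single bond, and C4-C2 rises to a double bond, so the product is a six-membered ring containing O6, with the methyl group and the fluorine on its one ring double bond.

As drawn, from left to right, this step is a hetero-Diels-Alder reaction of a diene with a heterodienophile.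

The transition state is endo, and its reacting atoms form a ring of six atoms. That saddle point and the minima on both sides were optimised at B3LYP-D3(BJ)/def2-SVP, and each other level here is a single point on those geometries. Anyone planning this ring closure has two plain questions. How high is the barrier? And how far does that number, and the energy of the whole step, differ from one level to another?

One line of bookkeeping comes before any energy: the setting, unless another is named: electronic energy, B3LYP-D3(BJ)/def2-SVP, the gas phase, with a barrier measured from the separated molecules.

Beginning where the geometries were found, the calculation gives a barrier of 18.6 kcal/mol at B3LYP-D3(BJ)/def2-SVP in the gas phase, in electronic energy, above the separated molecules. For the whole step, the same level has a -23.8 kcal/mol reaction energy at B3LYP-D3(BJ)/def2-SVP in the gas phase, in electronic energy, between the separate, relaxed molecules of the two sides.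

Now the first single point, at PBE0-D3(BJ)/def2-TZVP. Here the saddle point comes out with a barrier of 19.5 kcal/mol at PBE0-D3(BJ)/def2-TZVP//B3LYP-D3(BJ)/def2-SVP in the gas phase, in electronic energy, above the separated molecules. The whole step comes out with a -27.9 kcal/mol reaction energy at PBE0-D3(BJ)/def2-TZVP//B3LYP-D3(BJ)/def2-SVP in the gas phase, in electronic energy, between the separate, relaxed molecules of the two sides. Set against the starting level, from B3LYP-D3(BJ)/def2-SVP to PBE0-D3(BJ)/def2-TZVP//B3LYP-D3(BJ)/def2-SVP the barrier, counted from the separated molecules, moves by 0.9 kcal/mol: the two values count as about the same; both barriers are in electronic energy in the gas phase.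

The second single point is at ωB97M-V/def2-TZVP. For the saddle point, the calculation now has a barrier of 23.9 kcal/mol at ωB97M-V/def2-TZVP//B3LYP-D3(BJ)/def2-SVP in the gas phase, in electronic energy, above the separated molecules. The whole step carries a -25.2 kcal/mol reaction energy at ωB97M-V/def2-TZVP//B3LYP-D3(BJ)/def2-SVP in the gas phase, in electronic energy, between the separate, relaxed molecules of the two sides. Set against the starting level once more, from B3LYP-D3(BJ)/def2-SVP to ωB97M-V/def2-TZVP//B3LYP-D3(BJ)/def2-SVP the barrier, counted from the separated molecules, rises by 5.3 kcal/mol; both barriers are in electronic energy in the gas phase.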